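I begin with the bonds that change in `C[C:7]1=[CH:11][C@H:10]2[C:4](=O)[O:1][C@@H:2]1[CH:5]=[C:9]2c1ccccn1>>C[c:7]1[cH:11][cH:10][c:9](-c2ccccn2)[cH:5][cH:2]1.O=[C:4]=[O:1]`. C10-C4 has to break. C2-O1 has to break. No bond forms as drawn. C4 and O1 leave in the small molecule, and O1-C4 rises to a double bond. In the remaining carbon skeleton, C10-C11, C10-C9, C7-C2 and C2-C5 gain double-bond character. C11-C7 and C9-C5 are the drawn double bonds of the reactant. The methyl group stays on C7 and the pyridine ring stays on C9. The product carries a six-membered carbon ring.

As drawn, from left to right, this step is a retro-Diels-Alder loss of carbon dioxide from the bicyclic adduct of a 2-pyrone and an alkyne.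

Now the open questions. How high is the saddle point on the way there? Is that height one number or several? From which minimum do I count it? I need a convention before I answer. The level is ωB97M-V/def2-TZVP//B3LYP-D3(BJ)/def2-SVP in the gas phase and the energies are given in electronic energy, unless something else is named; a barrier is counted from the reactant at its lowest located minimum.

I start with the bare electronic energy. The saddle point stands at a barrier of 19.3 kcal/mol in electronic energy above the reactant at its lowest located minimum at ωB97M-V/def2-TZVP//B3LYP-D3(BJ)/def2-SVP in the gas phase. Next I add the zero-point energy, and I get a barrier of 17.6 kcal/mol in electronic energy with zero-point energy above the reactant at its lowest located minimum at ωB97M-V/def2-TZVP//B3LYP-D3(BJ)/def2-SVP in the gas phase. The step to enthalpy comes next, with a barrier of 17.7 kcal/mol in enthalpy above the reactant at its lowest located minimum at ωB97M-V/def2-TZVP//B3LYP-D3(BJ)/def2-SVP in the gas phase.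

Then I need the free energy. The free energy of activation is the difference in free energy between the saddle point and the reactant, the quantity that enters the rate constant of a step. Here I write down a barrier of 17.5 kcal/mol in free energy (harmonic, 1 atm) above the reactant at its lowest located minimum at ωB97M-V/def2-TZVP//B3LYP-D3(BJ)/def2-SVP in the gas phase. As a shift, going from electronic energy to free energy (harmonic, 1 atm) at B3LYP-D3(BJ)/def2-SVP in the gas phase lowers the barrier, counted from the reactant at its lowest located minimum, by 1.8 kcal/mol.

I turn to the low modes. Their treatment gives a barrier of 17.4 kcal/mol in free energy (low modes after Grimme, 1 atm) above the reactant at its lowest located minimum at ωB97M-V/def2-TZVP//B3LYP-D3(BJ)/def2-SVP in the gas phase. The standard state is my next change. For the harmonic count I get a barrier of 17.5 kcal/mol in free energy (harmonic, 1 M) above the reactant at its lowest located minimum at ωB97M-V/def2-TZVP//B3LYP-D3(BJ)/def2-SVP in the gas phase. For the low-mode count I get a barrier of 17.4 kcal/mol in free energy (low modes after Grimme, 1 M) above the reactant at its lowest located minimum at ωB97M-V/def2-TZVP//B3LYP-D3(BJ)/def2-SVP in the gas phase.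

That settles the kinds of energy, and I move on to the zero. The reactant is one molecule, so no pair of partners and no complex comes into the count. The path still begins at a minimum of its own. I go back to electronic energy and count from that minimum, which gives a barrier of 18.8 kcal/mol in electronic energy above the minimum at the reactant end of the path at ωB97M-V/def2-TZVP//B3LYP-D3(BJ)/def2-SVP in the gas phase.

Where does the step lead? It leads to the substituted ring and carbon dioxide.

The step shows a reaction energy in electronic energy between the minima at the two ends of the path at B3LYP-D3(BJ)/def2-SVP in the gas phase that comes to -50.6 kcal/mol.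

The step has a reaction energy in electronic energy between the minima at the two ends of the path at ωB97M-V/def2-TZVP//B3LYP-D3(BJ)/def2-SVP in the gas phase that comes to -45.6 kcal/mol.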